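Question: for the hydrogen shift `C1[C@H]2O[CH:3]=[N:1][C@@H]12>>C1[C@H]2[O+]=[C-:3][NH:1][C@@H]12`, how much does the barrier move when the level of theory changes while the geometries stay those of one optimisation?

Answer. At the saddle point the reacting atoms N1, C3 and H3 form a ring of three atoms, and every bond that forms or breaks lies inside it. In the reactant `C1[C@H]2O[CH:3]=[N:1][C@@H]12`, C3 carries H3, is drawn with a double bond to N1 and is joined to the ring oxygen by a single bond. In the product `C1[C@H]2[O+]=[C-:3][NH:1][C@@H]12`, the former H3 stands on N1. C3 now carries no hydrogen and bears a formal negative charge, and the neighbouring oxygen bears a formal positive charge and is drawn with a double bond to C3. Reading the two drawings side by side gives the list of changes. C3-H3 breaks. N1-H3 forms. C3-N1 drops to a single bond. The hydrogen therefore passes from one atom to its direct neighbour, and the fused three-membered carbon ring keeps all its bonds as drawn.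

The saddle point and the minima on both sides of it were optimised at B3LYP-D3(BJ)/def2-SVP in the gas phase; each other level enters as a single point on those geometries. Three things are open. How high is the climb to the three-atom ring? By how much does that height shift on going from the level of the geometries to each of the other three? Which way does each shift go?

As to the convention, what follows is electronic energy at B3LYP-D3(BJ)/def2-SVP in the gas phase wherever nothing else is named, with each barrier counted from the minimum at the reactant end of the path.

The shifts come before the heights, and the levels are taken by name, beginning with the one closest in name to the level of the geometries. According to the calculation, in electronic energy in the gas phase, the change from B3LYP-D3(BJ)/def2-SVP to B3LYP/def2-SVP//B3LYP-D3(BJ)/def2-SVP moves the barrier, counted from the minimum at the reactant end of the path, by 0.0 kcal/mol, which counts as about the same. For the next level the calculation finds that in electronic energy in the gas phase, the change from B3LYP-D3(BJ)/def2-SVP to M06-2X/def2-TZVP//B3LYP-D3(BJ)/def2-SVP moves the barrier, counted from the minimum at the reactant end of the path, by 0.5 kcal/mol, which counts as about the same. For the remaining level it finds that in electronic energy in the gas phase, the change from B3LYP-D3(BJ)/def2-SVP to ωB97M-V/def2-TZVP//B3LYP-D3(BJ)/def2-SVP lowers the barrier, counted from the minimum at the reactant end of the path, by 1.6 kcal/mol.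

Now the heights themselves, in the same order of levels. The calculation finds that on the geometries optimised at B3LYP-D3(BJ)/def2-SVP, the saddle point's and those of the minima on both sides, the barrier in electronic energy above the minimum at the reactant end of the path in the gas phase comes to 72.4 kcal/mol at B3LYP-D3(BJ)/def2-SVP, 72.4 kcal/mol at B3LYP/def2-SVP, 71.8 kcal/mol at M06-2X/def2-TZVP and 70.8 kcal/mol at ωB97M-V/def2-TZVP.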